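`[CH:4]#[N+:3][S-:7].C1C[C:6](=[O:2])C1>>C1C[C:6]2(C1)[S:7][N:3]=[CH:4][O:2]2`

`FC(F)(F)[C:4]#[N+:3][S-:7].C1C[C:6](=[O:2])C1>>FC(F)(F)[C:4]1=[N:3][S:7][C:6]2(CCC2)[O:2]1`

Each of the two reactions drawn here, read from left to right, is a 1,3-dipolar cycloaddition of a nitrile sulfide to a carbonyl group.

The single change between the two structures lies on C4, the carbon end of the nitrile sulfide: the hydrogen member carries a hydrogen atom there, and the trifluoromethyl member carries a trifluoromethyl group. Everything else in the two drawings is shared. In each nitrile sulfide, C4 is triply bonded to N3, which bears a formal positive charge, and N3 is singly bonded to S7, which bears a formal negative charge. The partner in both reactions is cyclobutanone, a four-membered carbon ring in which C6 carries O2 as its carbonyl group. Two bonds form, C4-O2 and S7-C6, so the varied group stands directly on an atom that gains a bond. No bond breaks outright in the drawing. O2-C6 drops to a single bond, and C4-N3 is drawn as a double bond in the product. Each product is a neutral spiro compound: a new five-membered ring of O2, C4, N3, S7 and C6 shares C6 with the intact four-membered carbon ring, and the group on C4 stays in place on the new ring.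

The geometries come from B3LYP-D3(BJ)/def2-SVP for both levels; at 1.0 kcal/mol or less a gap counts as too close to call; a barrier means, for both members, the height above the separated molecules; the kind of energy and the medium stay the same throughout: electronic energy, in the gas phase.

For the hydrogen member the barrier at M06-2X/def2-TZVP is 10.3 kcal/mol, for the trifluoromethyl member it is 8.2 kcal/mol, a gap of 2.1 kcal/mol with the trifluoromethyl member as the lower.

At ωB97M-V/def2-TZVP the calculation gives 9.0 kcal/mol for the hydrogen member and 6.6 kcal/mol for the trifluoromethyl member; the gap is 2.4 kcal/mol, and the lower barrier is the trifluoromethyl member's.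

Going from M06-2X/def2-TZVP to ωB97M-V/def2-TZVP, the barrier of the hydrogen member moves by -1.3 kcal/mol, that of the trifluoromethyl member by -1.6 kcal/mol; the trifluoromethyl member's barrier less the hydrogen member's makes a gap of -2.1 kcal/mol before the change and of -2.4 kcal/mol after, a move of 0.3 kcal/mol.

With 31 pairs of 31 reactions of this class counted, the same change of level moves a barrier by 1.9 kcal/mol in the median and a pair's gap by 0.4 kcal/mol, sizes without sign; eight of ten gaps move by 0.6 kcal/mol or less; the order that is called at M06-2X/def2-TZVP, in 25 pairs, stands at ωB97M-V/def2-TZVP in 25, is turned round in none and is too close to call in none; this pair is one of those counted.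

If a further pair of this class is in question, the gap at ωB97M-V/def2-TZVP is estimated as the gap at M06-2X/def2-TZVP, plus or minus 0.6 kcal/mol in eight cases of ten; against a gap's 0.4 kcal/mol, a barrier's own median move is 1.9 kcal/mol: twice as much or more; what is counted is how the change of level carries through a pair, not the error of either level.

Worked on this pair: a move of 0.3 kcal/mol, within the 0.6 kcal/mol that eight of ten keep; the trifluoromethyl member has the lower barrier at M06-2X/def2-TZVP and at ωB97M-V/def2-TZVP alike: the order holds.

How often such an estimate holds was counted on some computed cases of the class; for further cases it may hold less often.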